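`COC(=O)C[C:1](=[CH2:2])[N-:4][N+:8]#[C:5]C`

A methylene arm ending in a methyl ester sits on C1, a methyl group sits on C5, and C2 is a terminal methylene end with its two hydrogens, while N4 and N8 carry no substituent. The reaction as drawn is `COC(=O)C[C:1](=[CH2:2])[N-:4][N+:8]#[C:5]C>>COC(=O)C[C:1]1=[N:4][N:8]=[C:5](C)[CH2:2]1`. The step drawn here, read from left to right, is a 1,5-electrocyclisation of an N-vinyl nitrile imine.

The atoms that react form one unbranched chain in the reactant: C2, C1, N4, N8, C5. C2 is double-bonded to C1, and C1 is singly bonded to N4. N4 bears a formal negative charge and is singly bonded to N8, which bears a formal positive charge. N8 is triply bonded to C5, the carbon that holds the methyl group. The two ends of this chain, C2 and C5, share no bond in the reactant, and they are the atoms that must meet. The ester group stands one carbon away from C1, and its atoms lie outside the bonds that change. The new bond C5-C2 forms between the chain ends. C1-C2 drops to a single bond, N4-C1 rises to a double bond, and C5-N8 passes from a triple to a double bond. The product is a neutral molecule built on a five-membered ring of three carbons and two adjacent nitrogens. In that ring, C2 is a methylene group joined to C1 and C5, C1 still holds the ester arm, and C5 still holds the methyl group.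

Counted from the reactant at its lowest located minimum: electronic energies, gas phase, geometries from B3LYP-D3(BJ)/def2-SVP throughout. Between B3LYP/def2-SVP and B3LYP-D3(BJ)/def2-SVP this step's barrier moves by +0.8 kcal/mol: from 17.9 kcal/mol to 18.7 kcal/mol. Of its class 100 steps are computed alike: for them that move has a median of -1.5 kcal/mol, and eight of ten lie between -2.0 kcal/mol and -0.7 kcal/mol: this step lies over the upper end of that span. The barrier at B3LYP/def2-SVP with the class's median added came within 0.8 kcal/mol of the barrier at B3LYP-D3(BJ)/def2-SVP in eight of ten or more of these steps: allow for as much on a next step of the class. For this step the sum did not come within the allowance: 16.4 kcal/mol, 2.3 kcal/mol from its barrier at B3LYP-D3(BJ)/def2-SVP; without the median added the miss is 0.8 kcal/mol; this step is itself among the 100 steps counted.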